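How high is the barrier for `CC(=O)OC[CH2:9][S:3][S@@:1](C)=[O:4]>>CC(=O)OC[CH:9]=[S:3].C[S:1][OH:4]`, and what does its transition state look like?

At first sight of these structures the forecaster pictured the sulfinyl oxygen O4 as an internal base that would pull H9 off C9. It reasoned that S3-S1 would break in the same motion, and it mistakenly expected the electrons left on S3 to form the double bond to C9; with O4 as the base, it is the electrons of H9-C9 that form that bond. The ring in that picture would hold five atoms: O4, H9, C9, S3 and S1.

Let us go through the drawing slowly, so that you can follow that thought yourself. On the left, C9 carries H9 and the acetoxymethyl group and is bonded to S3. S3 is bonded to S1, and S1 carries a methyl group and is doubly bonded to O4. On the right, C9 is doubly bonded to S3 in the thiocarbonyl compound, and the former H9 is bonded to O4 in the sulfenic acid. One bond forms, H9-O4, and two break, H9-C9 and S3-S1. C9-S3 rises to a double bond, and S1-O4 drops to a single bond. As drawn, from left to right, this step is a syn elimination of a thiosulfinate over five centres, giving a thiocarbonyl compound and a sulfenic acid.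

Now the height of the climb, still with no calculation at hand. The forecaster reasoned that a sulfur-sulfur bond would be longer and weaker than a carbon-sulfur bond. It thought the sulfinyl oxygen would be a fair proton acceptor. It concluded that this step should be easier than the matching elimination of a sulfoxide. The forecaster reasoned that the acetoxymethyl group would acidify H9 slightly through its oxygen, and that the methyl on S1 would play no part. It assumed that the barrier would also include the cost of freezing the rotations needed to close the ring.

Then the geometry. The forecaster expected the hydrogen transfer to be well advanced at the saddle point but incomplete. It reasoned that soft and polarizable sulfur atoms would separate readily, and it expected S3-S1 to be stretched considerably. It judged that both changes would stand near the middle of the path, and it concluded that the transition state would be central.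

With that in hand, turn to the calculation. Throughout what comes next, energies are given in free energy (harmonic, 1 atm) at B3LYP-D3(BJ)/def2-TZVP//B3LYP-D3(BJ)/def2-SVP in the gas phase and a barrier is counted from the reactant at its lowest located minimum, unless something else is named. Starting from the thiosulfinate, the calculation arrives at a barrier of 21.5 kcal/mol at B3LYP-D3(BJ)/def2-TZVP//B3LYP-D3(BJ)/def2-SVP in the gas phase, in free energy (harmonic, 1 atm), above the reactant at its lowest located minimum. The blind forecast of 28.0 kcal/mol for the barrier in free energy (harmonic, 1 atm) above the reactant at its lowest located minimum at B3LYP-D3(BJ)/def2-TZVP//B3LYP-D3(BJ)/def2-SVP in the gas phase proved 6.5 kcal/mol too high. For the step as a whole, the computed figure is a reaction energy of 10.6 kcal/mol at B3LYP-D3(BJ)/def2-TZVP//B3LYP-D3(BJ)/def2-SVP in the gas phase, in free energy (harmonic, 1 atm), between the separate, relaxed molecules of the two sides.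

Next, the saddle point itself. It has a single imaginary frequency of 1212i cm-1. H9-C9 makes up 53% of the stretching of the three forming and breaking bonds in the imaginary mode, H9-O4 makes up 47% of the stretching of the three forming and breaking bonds in the imaginary mode, and S3-S1 makes up 0% of the stretching of the three forming and breaking bonds in the imaginary mode.

Take the carbon side of the hydrogen transfer. The path has H9-C9 measuring 1.10 Å at the reactant end of the path and H9-C9 measuring 1.41 Å at the transition state. The forecast of 1.35 Å for H9-C9 proved 0.06 Å too short, which counts as a hit. Sulfur comes next. Here the path has S3-S1 measuring 2.26 Å at the reactant end of the path and S3-S1 measuring 2.56 Å at the transition state. The forecast of 2.60 Å for S3-S1 proved 0.04 Å too long, which counts as a hit. The oxygen side shows H9-O4 measuring 1.19 Å, against H9-O4 measuring 0.98 Å at the product end of the path.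

For the last question, bond orders are Wiberg bond orders in the IAO basis and charges are IAO charges, at B3LYP-D3(BJ)/def2-SVP. How far have the bonds come at the transition state? The optimised structure has H9-C9 with a bond order of 0.40 at the transition state, S3-S1 with a bond order of 0.44 and H9-O4 with a bond order of 0.49. Beside them stand C9-S3 with a bond order of 1.36 and S1-O4 with a bond order of 1.08. Look at the charges as well. S1 goes from a charge of 0.96 e on S1 at the reactant end of the path to a charge of 0.69 e on S1 at the transition state, and O4 goes from a charge of -0.80 e on O4 at the reactant end of the path to a charge of -0.65 e on O4 at the transition state. Now compare each bond with its own two ends. H9-O4 has made 62% of its change in bond order, and H9-C9 has made 57% of its change in bond order. S3-S1 has made 41% of its change in bond order. The three forming and breaking bonds have made 53% of their change in bond order on average. The blind forecast that the transition state would be central holds: this is a central transition state.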